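Notes to self on the propene extrusion from `C=C(C)C[C@H](C)C(C)=O`. The forecaster could see the drawn structures, the list of bonds that change, and what was asked. It could see no energy, no length and no bond order from the calculation. Here is the labelled reaction, so I can find the atoms again: `C=[C:2](C)[CH2:9][C@H:4](C)[C:1](C)=O>>C[CH:4]=[CH2:9].C=[C:2](C)[C:1](C)=O`.

What the drawing says. In the reactant C1 is the carbonyl carbon, bonded to C4, the stereocentre that carries a methyl group. C4 is bonded to the methylene C9, and C9 is bonded to C2, the substituted carbon of the alkene. Between reactant and products C1-C2 forms, C4-C1 breaks and C9-C2 breaks. C4-C9 rises to a double bond and leaves as `C=CC`, while C1 and C2 sit next to each other in `C=C(C)C(C)=O`. The four reacting atoms make up a ring of four atoms at the transition state.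

Now the forecast, shortened. The forecaster reasoned that a four-centre arrangement would have poor orbital overlap. It reasoned that no lone pair and no hydrogen was there to mediate the exchange, so the barrier should be very high, approaching the strength of a carbon-carbon bond. The forecaster judged the bond from C9 to the vinylic carbon to be a strong one. It thought the acyl-alkyl bond would be somewhat weaker, and that the acyl group should migrate comparatively well because its carbonyl pi system could accept electron density. The forecaster pictured C1 bridging between C4 and C2, with C9-C2 expected to be substantially stretched. From this bridging it expected a forming C1-C2 contact somewhat beyond a normal single bond, and it guessed a clearly greater distance for the breaking C9-C2 bond. The forecaster concluded that the transition state should be late, since it assumed strongly elongated breaking bonds and a C4-C9 unit close to a double bond.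

The energies are electronic energies at B3LYP-D3/TZVP in the gas phase, each side as the set optimised it, each molecule on its own: the energies and the saddle point come from the RGD1 data set, which assigned the saddle point to this reaction with a trained classifier and reports no path followed from it at a DFT level. Ours are the bond orders (Wiberg, IAO basis) and the IAO charges, at B3LYP-D3(BJ)/def2-SVP on the set's geometries.

Geometry comes ahead of the energies. For the new bond, the optimised saddle point has a C1-C2 distance of 1.73 Å at the transition state. On that contact, the forecast of 1.90 Å for C1-C2 is 0.17 Å longer than the calculated value. The acyl-alkyl bond is next, and a direct comparison is available: C1-C2 at the transition state, 1.73 Å, and C4-C1, 1.74 Å, are about the same. Then the methylene side of the ring, where the structure shows a C9-C2 distance of 2.02 Å at the transition state. The forecast of 2.30 Å for C9-C2 is 0.28 Å longer than the calculated value.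

Bond orders for the same picture. The Wiberg analysis lists C1-C2 with a bond order of 0.68, C4-C1 with a bond order of 0.65 and C9-C2 with a bond order of 0.40. The future propene double bond appears as C4-C9 with a bond order of 1.17. That falls short of the near-double bond that the forecaster assumed. Converted into shares of the change between reactant and product: C1-C2 stands at 67% of its change in bond order, and C4-C1 stands at 33% of its change in bond order. For the remaining breaking bond, C9-C2 stands at 61% of its change in bond order. Two of these can be set against the acyl-alkyl bond: at the transition state, C4-C1 is less advanced than C1-C2, and C9-C2 is further along than C4-C1 at the transition state. As a single figure for the ring, on average the three forming and breaking bonds stand at 53% of their change in bond order at the transition state. The spread among the bonds is expressed as a synchronicity of 0.80 at the transition state. As for where the saddle point sits between the two sides, the blind forecast that the transition state would be late does not hold: the saddle point is central.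

Energies to finish. Between the reactant and the two products the data set has a 20.2 kcal/mol reaction energy. For the way back there is a reverse barrier above the separate products that comes to 68.5 kcal/mol. In the forward direction the calculation gives a barrier of 88.7 kcal/mol above the reactant. Regarding this height, the blind forecast of 105.0 kcal/mol for the barrier lies 16.3 kcal/mol over the calculated value.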